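Start with the drawing, the way you would with any substrate on a reaction scheme. The step as drawn is `COC(=O)[C:9](C(=O)OC)([CH3:3])[Se@:6](C)=[O:1]>>COC(=O)[C:9](C(=O)OC)=[CH2:3].C[Se:6][OH:1]`. C9 carries four groups: two methyl ester groups, the methyl carbon C3 and the selenium atom Se6. Se6 in turn carries a methyl group and the oxygen O1, drawn with a double bond to selenium. C3 has three hydrogens, and H3 is the one that moves.

The step drawn here, read from left to right, is a selenoxide syn elimination.

Reading across the arrow, H3-O1 forms, H3-C3 breaks and C9-Se6 breaks. C3-C9 rises to a double bond, which gives an alkene with both ester groups on C9 and a methylene end at C3. Se6-O1 drops to a single bond, and O1 picks up H3, so selenium leaves in a small molecule that keeps its methyl group. Both ester groups stay untouched as drawn. The right side holds `[CH2:3]=[C:9](C(=O)OC)C(=O)OC` and `C[Se:6][OH:1]`. At the transition state the reacting atoms H3, C3, C9, Se6 and O1 form a ring of five atoms. Inside that ring H3 passes from C3 to O1.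

Two definitions come before any numbers. Here by bond order is meant the Wiberg bond order in the IAO basis. Unless the sentence names something else, read every energy as electronic energy at B3LYP-D3(BJ)/def2-SVP in the gas phase and every barrier as measured from the minimum at the reactant end of the path.

Now walk along the path. The atoms to watch are H3, C3 and O1, and then Se6 with its partner C9. 25% into the stretch of the path in which the bonds change, the electronic energy at B3LYP-D3(BJ)/def2-SVP in the gas phase stands at 5.4 kcal/mol above the minimum at the reactant end of the path; H3-O1 is 1.89 Å long (bond order 0.08), H3-C3 is 1.12 Å long (0.87), C9-Se6 is 2.33 Å long (0.58).

Where does the transition state lie? 58% of the stretch of the path in which the bonds change lies before the transition state. How far have the bond changes come there? Judged by how far the bond changes have come at the transition state, 47% on average (under 40% early, over 60% late), the transition state is central; the per cent of the stretch says where it lies on the way, which is another measure. How high is the top of the climb? The climb comes out as a 12.9 kcal/mol barrier in electronic energy above the minimum at the reactant end of the path at B3LYP-D3(BJ)/def2-SVP in the gas phase. A second calculation on the same geometry gives a 22.6 kcal/mol barrier in electronic energy above the minimum at the reactant end of the path at ωB97M-V/def2-TZVP//B3LYP-D3(BJ)/def2-SVP in the gas phase. Along the path the bonds change in one stage.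

Past the top the atoms to read are the same ones: H3 with O1 and C3, and C9 with Se6. 97% into the stretch of the path in which the bonds change, the electronic energy at B3LYP-D3(BJ)/def2-SVP in the gas phase stands at 1.7 kcal/mol below the minimum at the reactant end of the path; H3-O1 is 0.99 Å long (bond order 0.80), H3-C3 is 1.92 Å long (0.07), C9-Se6 is 2.87 Å long (0.08). From the point at 97% of that stretch the energy has 6.1 kcal/mol yet to fall to the minimum at the product end of the path. The whole step carries a -7.8 kcal/mol reaction energy in electronic energy between the minima at the two ends of the path at B3LYP-D3(BJ)/def2-SVP in the gas phase.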